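`COC(=O)Oc1cccc([C:9]#[N+:2][S-:8])c1.[CH:6]#[CH:7]`

As drawn, C9 carries an aryl ring, and that ring holds a methyl carbonate group meta to C9. C9 is triply bonded to N2, which bears a formal positive charge. N2 is bonded to S8, which bears a formal negative charge. The partner has one hydrogen on each of C6 and C7 and no other substituent. The step is drawn as `COC(=O)Oc1cccc([C:9]#[N+:2][S-:8])c1.[CH:6]#[CH:7]>>COC(=O)Oc1cccc(-[c:9]2[n:2][s:8][cH:7][cH:6]2)c1`. The step drawn here, read from left to right, is a 1,3-dipolar cycloaddition of a nitrile sulfide to an alkyne. The new bonds are C9-C6 and S8-C7. The product holds a five-membered ring.

The forecaster judged the dipole to be fragile and reactive, and it expected a low barrier because the product would gain an aromatic ring. The forecaster reasoned that turning so fragile a dipole into an aromatic ring would be a large net gain, so it expected a strongly negative reaction energy.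

One saddle point stands behind every barrier discussed from here on. Throughout, energies are given in electronic energy at ωB97M-V/def2-TZVP//B3LYP-D3(BJ)/def2-SVP in the gas phase, unless something else is named, and a barrier is counted from the separated molecules. The calculation gives a barrier of 9.2 kcal/mol in electronic energy above the separated molecules at ωB97M-V/def2-TZVP//B3LYP-D3(BJ)/def2-SVP in the gas phase. The blind forecast of 15.0 kcal/mol for the barrier in electronic energy above the separated molecules at ωB97M-V/def2-TZVP//B3LYP-D3(BJ)/def2-SVP in the gas phase was 5.8 kcal/mol too high.

The bare electronic energy is the start of a sequence of corrections. Zero-point energy is the vibrational energy that a molecule keeps even in its lowest vibrational level. With that term included comes a barrier of 10.0 kcal/mol in electronic energy with zero-point energy above the separated molecules at ωB97M-V/def2-TZVP//B3LYP-D3(BJ)/def2-SVP in the gas phase. Enthalpy brings a barrier of 9.3 kcal/mol in enthalpy above the separated molecules at ωB97M-V/def2-TZVP//B3LYP-D3(BJ)/def2-SVP in the gas phase. In free energy the calculation arrives at a barrier of 20.3 kcal/mol in free energy (harmonic, 1 atm) above the separated molecules at ωB97M-V/def2-TZVP//B3LYP-D3(BJ)/def2-SVP in the gas phase. Going from electronic energy to free energy (harmonic, 1 atm) at B3LYP-D3(BJ)/def2-SVP in the gas phase raises the barrier, counted from the separated molecules, by 11.1 kcal/mol. The treatment of the low modes then yields a barrier of 20.5 kcal/mol in free energy (low modes after Grimme, 1 atm) above the separated molecules at ωB97M-V/def2-TZVP//B3LYP-D3(BJ)/def2-SVP in the gas phase. A change of standard state leads to a barrier of 18.6 kcal/mol in free energy (low modes after Grimme, 1 M) above the separated molecules at ωB97M-V/def2-TZVP//B3LYP-D3(BJ)/def2-SVP in the gas phase.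

The count may also begin elsewhere, at the minimum on the reactant end of the path, where the two partners form a complex. From that complex the computed value is a barrier of 16.1 kcal/mol in electronic energy above the complex of the two partners at ωB97M-V/def2-TZVP//B3LYP-D3(BJ)/def2-SVP in the gas phase. Counted from the complex of the two partners the barrier in electronic energy at B3LYP-D3(BJ)/def2-SVP in the gas phase is 8.7 kcal/mol higher than counted from the separated molecules. One caution: in a basis of this size each partner borrows the other's basis functions once the two are close, which lowers the complex and the transition state by a few kcal/mol against the separated molecules (basis-set superposition).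

What remains is where the step leads. The path closes with a -81.7 kcal/mol reaction energy in electronic energy between the minima at the two ends of the path at ωB97M-V/def2-TZVP//B3LYP-D3(BJ)/def2-SVP in the gas phase. The two sides show a -88.6 kcal/mol reaction energy in electronic energy between the separate, relaxed molecules of the two sides at ωB97M-V/def2-TZVP//B3LYP-D3(BJ)/def2-SVP in the gas phase. The blind forecast of -78.0 kcal/mol for the reaction energy in electronic energy between the separate, relaxed molecules of the two sides at ωB97M-V/def2-TZVP//B3LYP-D3(BJ)/def2-SVP in the gas phase was 10.6 kcal/mol too high.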